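Here is the structure: `Clc1[cH:3][c:8]2[c:2](-[c:4]3[n:5]c(NN)nc([c:7]3C#[N:9])NN)[c:1](-[c:10]3cccc[cH:6]3)[nH]c2cc1`. Start at the hydrazinyl group on the pyrimidine and step round that ring, past the second hydrazinyl group, to C7, which carries the cyano group. The next ring atom is C4, and from there a single bond runs to the indole carbon C2. Beyond it sit C1, with its phenyl ring, and C8, at the ring fusion; the chlorine is out on the benzene part of the indole, next to the carbon bearing H3. That C4-C2 bond is the moving part. The motion is the passage of two linked aromatic rings through a common plane. Of the four atoms beside the axis, C7 bears a cyano group, N5 is bare, C1 bears an aryl ring and C8 belongs to a fused ring. The neural network potential OrbMol v2 provided the energies and coordinates. Going through the plane brings C7 past C8 and N5 past C1.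

The forecaster pictured the flat form and saw the cyano group on C7 pushed toward the peri hydrogen H3, with the chlorine one position further out and of little direct concern. On the other edge, N5 carried no hydrogen, which spared that side a severe clash, though its lone pair still crowded the phenyl ring, and the forecaster reasoned that the phenyl could relieve this by turning almost perpendicular to the indole. The slim cyano group, the outward splay of substituents on the smaller indole ring, and the freedom of bonds to bend and widen all suggested a flat form that was strained but not prohibitive. The main cost was pinned on the contact between cyano and H3, with a comparable share from N5 and the phenyl, partly paid back by conjugation between the electron-poor pyrimidine and the electron-rich indole. At the start, crowding was judged to win, leaving the rings well twisted with the phenyl loosely stacked against the pyrimidine. On those grounds the forecaster committed to a moderate barrier.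

Okay, on to the calculation. The potential was built to copy ωB97M-V/def2-TZVPD. In the form it leaves the angle between the two ring planes is about 45°, at the saddle point 0°, in the form it reaches about 45°. For the twist at the start the guess stood at 56°, about 11° too wide. The zero is the starting minimum, with gas-phase electronic energy. The passage runs over a saddle point 7.7 kcal/mol above the start. The path was traced from a single starting conformer. The guess for the barrier, 11.0 kcal/mol, ended up 3.3 kcal/mol too high.

Now the two edges, one at a time. Where C7 passes C8, N9···H3 closes to 2.22 Å in the transition structure. On the edge where N5 faces C1, the closest contact at the saddle point is N5···C10 at 2.73 Å. A turn about C1-C10 comes with the motion.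

Then the geometry around the moving bond. At the transition state C4-C2 stands at 1.48 Å; it is 1.47 Å in the form it leaves and 1.46 Å in the form it reaches. At the transition state the angle C4-C2-C8 comes to 134°; it is 129° in the form it leaves and 129° in the form it reaches. The torsion C7-C4-C2-C1 is -179° in the transition structure.

Last, the end of the path. The end lies at 0.1 kcal/mol against the start, which counts as level. Only this passage was computed, not the one that brings C7 past C1.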